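We start at the ring of six atoms in which the bonds change, and we put the whole reaction on the board: `C[C:9](=[CH2:1])[C:3](F)=[CH2:7].CN(C)C(=O)C[CH:4]=[O:5]>>CN(C)C(=O)C[C@H:4]1[CH2:7][C:3](F)=[C:9](C)[CH2:1][O:5]1`. Going round, the ring runs C7, C3, C9, C1, O5, C4 and back to C7. C1, C9, C3 and C7 are the four carbons of `[CH2:1]=[C:9](C)[C:3](=[CH2:7])F`, with the methyl group on C9 and the fluorine on C3. C4 and O5 are the carbonyl of the aldehyde `CN(C)C(=O)C[CH:4]=[O:5]`, and C4 carries the methylene that leads to the dimethylamide group. Two bonds form: C7-C4 closes one side of the ring, and C1-O5 closes the other. In the product, C3-C9 rises to a double bond, C7-C3 drops to a single bond, C9-C1 drops to a single bond, and C4-O5 drops to a single bond. What we draw on the right is a ring of six atoms with one oxygen in it, and the fluorine stays on C3.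

The step drawn here, read from left to right, is a hetero-Diels-Alder reaction of a diene with a heterodienophile.

Our questions are plain ones. How high is the barrier of this step? From which point on the path do we count it? And how far does the number move if we hold the structures still and change the level?

Before a height goes on the board, we fix the convention: what follows is electronic energy at ωB97M-V/def2-TZVP on geometries from B3LYP-D3(BJ)/def2-SVP in the gas phase, with each barrier counted from the separated molecules, wherever nothing else is named. For the endo transition state we write down a 23.8 kcal/mol barrier at ωB97M-V/def2-TZVP//B3LYP-D3(BJ)/def2-SVP in the gas phase, in electronic energy, above the separated molecules.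

The separated molecules are one starting point. The two partners also form a complex at the reactant end of the path, and this minimum is a starting point of its own. For the same saddle point the board now holds a 26.1 kcal/mol barrier at ωB97M-V/def2-TZVP//B3LYP-D3(BJ)/def2-SVP in the gas phase, in electronic energy, above the complex of the two partners. How far apart do these two zeros lie at the level of the geometry? Counted from the complex of the two partners the barrier in electronic energy at B3LYP-D3(BJ)/def2-SVP in the gas phase is 4.0 kcal/mol higher than counted from the separated molecules. One caution: in a basis of this size each partner borrows the other's basis functions once the two are close, which lowers the complex and the transition state by a few kcal/mol against the separated molecules (basis-set superposition).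

Now we hold every structure still. Level after level on the same structures (the saddle point and the minima on both sides, from B3LYP-D3(BJ)/def2-SVP), the barrier in electronic energy above the separated molecules in the gas phase reads 17.9 kcal/mol at B3LYP-D3(BJ)/def2-SVP, 22.4 kcal/mol at B3LYP-D3(BJ)/def2-TZVP, 20.8 kcal/mol at M06-2X/6-31G(d), 24.5 kcal/mol at ωB97X-D/def2-TZVP and 23.8 kcal/mol at ωB97M-V/def2-TZVP.

Each of these entries can be set against the level that made the geometries, and we take them one at a time. Set against B3LYP-D3(BJ)/def2-SVP, B3LYP-D3(BJ)/def2-TZVP//B3LYP-D3(BJ)/def2-SVP raises the barrier, counted from the separated molecules, by 4.5 kcal/mol; both barriers are in electronic energy in the gas phase. Next on the board, set against B3LYP-D3(BJ)/def2-SVP, M06-2X/6-31G(d)//B3LYP-D3(BJ)/def2-SVP raises the barrier, counted from the separated molecules, by 2.9 kcal/mol; both barriers are in electronic energy in the gas phase. Third, set against B3LYP-D3(BJ)/def2-SVP, ωB97X-D/def2-TZVP//B3LYP-D3(BJ)/def2-SVP raises the barrier, counted from the separated molecules, by 6.6 kcal/mol; both barriers are in electronic energy in the gas phase.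

Where does the step lead? The step has a reaction energy of -23.8 kcal/mol at ωB97M-V/def2-TZVP//B3LYP-D3(BJ)/def2-SVP in the gas phase, in electronic energy, between the minima at the two ends of the path. It also has a reaction energy of -22.3 kcal/mol at B3LYP-D3(BJ)/def2-SVP in the gas phase, in electronic energy, between the minima at the two ends of the path.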